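`C[C@@H:9]1[CH:6]=[C:1](c2cccc([N+](=O)[O-])c2)[CH2:4][S:8]1(=O)=O>>C/[CH:9]=[CH:6]/[C:1](c1cccc([N+](=O)[O-])c1)=[CH2:4].O=[S:8]=O`

`CC(=O)OC[C:1]1=[CH:6][C@H:9](C)[S:8](=O)(=O)[CH2:4]1>>CC(=O)OC[C:1](/[CH:6]=[CH:9]/C)=[CH2:4].O=[S:8]=O`

Read from left to right, both reactions drawn here are of one class: each is a cheletropic loss of sulfur dioxide from a 3-sulfolene to a diene.

Both the 3-nitrophenyl member and the acetoxymethyl member start from one ring skeleton. Each reactant is a five-membered ring of one sulfur atom and four carbon atoms. Going round the ring, the atoms are S8, C9, C6, C1 and C4, with C4 bonded to S8. S8 carries two doubly bonded oxygen atoms. C9 bears a methyl group and one hydrogen, C6 bears one hydrogen and C4 bears two hydrogens, while C6 and C1 share the double bond of the ring. In both reactions the C9-S8 and C4-S8 bonds break, and S8 departs with its two oxygen atoms as sulfur dioxide. No bond forms between atoms that were unbonded. In the carbon chain, C9-C6 rises to a double bond, C1-C4 rises to a double bond, and C6-C1 drops to a single bond. The one group that is changed stands on C1. In the 3-nitrophenyl member it is a benzene ring with a nitro group meta to the attachment at C1; in the acetoxymethyl member it is a methylene group bonded through oxygen to an acetyl group. C1 holds neither breaking bond; it is bonded directly to C4, one end of the C4-S8 bond, and lies two bonds from C9. Each reaction gives sulfur dioxide and an open-chain diene, which has a terminal methylene group at C4, the varied group on C1, and the methyl group on C9, drawn trans across the C9-C6 double bond.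

The geometries come from B3LYP-D3(BJ)/def2-SVP for both levels; gaps of 1.0 kcal/mol or less are left uncalled; electronic energy and the gas phase apply to every barrier here; the two barriers have the same kind of zero: the reactant at its lowest located minimum.

For the 3-nitrophenyl member the barrier at M06-2X/def2-TZVP is 30.2 kcal/mol, for the acetoxymethyl member it is 28.6 kcal/mol; the acetoxymethyl member's is the lower by 1.6 kcal/mol.

At ωB97M-V/def2-TZVP the barrier is 32.0 kcal/mol for the 3-nitrophenyl member and 30.7 kcal/mol for the acetoxymethyl member; the gap is 1.3 kcal/mol, and the lower barrier is the acetoxymethyl member's.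

Between M06-2X/def2-TZVP and ωB97M-V/def2-TZVP the two barriers move by +1.8 kcal/mol (the 3-nitrophenyl member) and +2.1 kcal/mol (the acetoxymethyl member): the gap (the acetoxymethyl member's barrier less the 3-nitrophenyl member's) goes from -1.6 kcal/mol to -1.3 kcal/mol and so moves by 0.3 kcal/mol.

Taking the counted pairs of the class together, 397 pairs of 293 reactions, a gap moves by 0.2 kcal/mol in the median where a barrier moves by 2.1 kcal/mol (sizes alone), and by 0.4 kcal/mol or less in eight pairs of ten; among the 240 pairs with a called gap at M06-2X/def2-TZVP the order is the same at ωB97M-V/def2-TZVP for 227, the other way round for none and too close to call for 13; this pair is one of those counted.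

Where a further pair of the class comes in, the gap at ωB97M-V/def2-TZVP is usually found within 0.4 kcal/mol of the gap at M06-2X/def2-TZVP; the barriers themselves move at least twice as far: 2.1 kcal/mol in the median against 0.2 kcal/mol; how true either level is lies outside these numbers.

With 0.3 kcal/mol, the move of this pair's gap lies within the allowance of 0.4 kcal/mol; the order of the two holds, with the acetoxymethyl member the lower at M06-2X/def2-TZVP as at ωB97M-V/def2-TZVP.

How often such an estimate holds was counted on some computed cases of the class; for further cases it may hold less often.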